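What has to happen to the bonds in `N#Cc1ccc([C@H:10]2[CH:3]=[CH:11][CH2:8][CH:9]=[CH:4]2)cc1>>N#Cc1ccc(-[c:10]2[cH:3][cH:11][cH:8][cH:9][cH:4]2)cc1.[H][H]`, and how high is the barrier of that step?

One bond has to be made, H10-H8, and two have to be broken, H10-C10 and C8-H8. The step drawn here, read from left to right, is a loss of dihydrogen from a cyclohexa-1,4-diene to an arene. Let us take the reactant slowly. Its central piece is a six-membered carbon ring made of C10, C3, C11, C8, C9 and C4, in that order around the ring. The two double bonds of this ring are C3-C11 and C9-C4. The two saturated ring atoms are C10 and C8, with two ring atoms between them on each side. C10 carries H10 and a benzene ring, and that benzene ring has a cyano group at the position opposite its link to C10. C8 carries H8 and a second hydrogen, which has no label and stays on C8. The two departing hydrogens therefore start on different ring atoms, and the dihydrogen molecule is made of one from each. The ring bonds change as well. C10-C3 and C10-C4 gain double-bond character, and so do C11-C8 and C8-C9. C3-C11 and C9-C4 give up double-bond character. The cyano group, the benzene ring and its link to C10 keep their bonds as drawn. New in the product is a second benzene ring, built from the six carbons of the diene, with C10 bearing the cyanophenyl group and no hydrogen, and C8 bearing one hydrogen; beside it stands a free molecule of dihydrogen.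

The geometries come from B3LYP-D3(BJ)/def2-SVP; the barriers, electronic energies in the gas phase, count from the reactant at its lowest located minimum. 49.3 kcal/mol at M06-2X/def2-TZVP, 48.9 kcal/mol at ωB97M-V/def2-TZVP: this step's barrier moves by -0.4 kcal/mol between the two. Of its class 73 steps are computed alike: for them that move has a median of -0.7 kcal/mol, and eight of ten lie between -0.9 kcal/mol and -0.4 kcal/mol: this step lies at the upper edge of that span. In eight of ten or more of these steps the class's median, added to the barrier at M06-2X/def2-TZVP, gave the barrier at ωB97M-V/def2-TZVP to within 0.3 kcal/mol: on a next step of the class computed alike allow for that much. Tried on this step: 48.6 kcal/mol expected, 48.9 kcal/mol found at ωB97M-V/def2-TZVP: off by 0.3 kcal/mol, inside the allowance.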